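Which way round does the azide `N#CC[N:2]=[N+:4]=[N-:7]` add to the double bond of `CC(=O)O[CH:6]=[C:3](C)C`, and how high is the barrier in each orientation?

In the azide, N2 carries the cyanomethyl group, N4 is the central nitrogen and N7 is the bare terminal nitrogen. In the alkene, C6 carries the acetate oxygen and one hydrogen, and C3 carries two methyl groups and no hydrogen.

Two orientations are open, and each joins both ends of the azide to both ends of the alkene. On the methyl-bearing carbon at terminal nitrogen path, N2-C6 and N7-C3 form, and the ring closes to `CC(=O)O[C@@H:6]1[N:2](CC#N)[N:4]=[N:7][C:3]1(C)C`. The acetate-bearing carbon then stands on the nitrogen with the cyanomethyl group. On the methyl-bearing carbon at substituted nitrogen path, N2-C3 and N7-C6 form, and the ring closes to `CC(=O)O[C@@H:6]1[N:7]=[N:4][N:2](CC#N)[C:3]1(C)C`. Here the carbon with the two methyl groups stands on that nitrogen. In either product C3-C6 drops to a single bond and N2-N4 drops to a single bond. Each product holds a ring of five atoms, made up of the three nitrogens and the two alkene carbons. At either transition state the reacting atoms form a ring of five atoms.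

Reading only these structures, the forecaster reasoned that the acetate oxygen would donate into the double bond and make C3 the nucleophilic end. C6 should then be the site where positive character develops. The forecaster reasoned that the cyanomethyl group would pull electron density out of the azide and lower its empty orbital. The forecaster thought that the alkene should donate into that orbital. It expected the largest lobe of that orbital to sit on N7 and a smaller one on N2. The forecaster judged that C3 should pair with N7 and C6 with N2. It also argued that the two methyl groups on C3 would press against the cyanomethyl group if C3 went to N2. The forecaster expected that the methyl-bearing carbon at terminal nitrogen path would have the lower barrier, and it expected that the gap would be clear but moderate.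

Unless something else is named, an energy here is an electronic energy at ωB97M-V/def2-TZVP on geometries from B3LYP-D3(BJ)/def2-SVP in the gas phase, and a barrier is counted from the separated molecules. The blind forecast that the methyl-bearing carbon at terminal nitrogen path would have the lower barrier holds: the barrier in electronic energy above the separated molecules at ωB97M-V/def2-TZVP//B3LYP-D3(BJ)/def2-SVP in the gas phase on the methyl-bearing carbon at substituted nitrogen path, 20.1 kcal/mol, is higher than that on the methyl-bearing carbon at terminal nitrogen path, 15.6 kcal/mol. The blind forecast of 3.0 kcal/mol for the gap by which the methyl-bearing carbon at terminal nitrogen path would lie below the other, both barriers taken in electronic energy above the separated molecules at ωB97M-V/def2-TZVP//B3LYP-D3(BJ)/def2-SVP in the gas phase, came out 1.5 kcal/mol too small, which counts as a hit.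

The answer to the question can now be stated. The methyl-bearing carbon at terminal nitrogen path is favoured over the methyl-bearing carbon at substituted nitrogen path, of the paths computed: the barrier in electronic energy above the separated molecules at ωB97M-V/def2-TZVP//B3LYP-D3(BJ)/def2-SVP in the gas phase of the methyl-bearing carbon at terminal nitrogen path lies 4.5 kcal/mol below that of the methyl-bearing carbon at substituted nitrogen path.

Now to the geometries of the two saddle points. Of the two forming bonds on one path, N7-C3 at the transition state of the methyl-bearing carbon at terminal nitrogen path, 2.10 Å, is shorter than N2-C6, 2.23 Å. On the rival orientation, N2-C3 at the transition state of the methyl-bearing carbon at substituted nitrogen path, 2.22 Å, is longer than N7-C6, 2.12 Å.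

How far have these bonds come? Bond orders are Wiberg bond orders in the IAO basis, at B3LYP-D3(BJ)/def2-SVP. On that scale, the mean share of their change in bond order that the two forming bonds have made at the transition state of the methyl-bearing carbon at substituted nitrogen path, 33%, and that at the transition state of the methyl-bearing carbon at terminal nitrogen path, 33%, are about the same. The transition state is early in both paths. As to the balance between the two forming bonds, the synchronicity at the transition state of the methyl-bearing carbon at substituted nitrogen path, 0.91, is larger than that at the transition state of the methyl-bearing carbon at terminal nitrogen path, 0.85.

The two ring products can be set side by side as well: the reaction energy in electronic energy between the separate, relaxed molecules of the two sides at ωB97M-V/def2-TZVP//B3LYP-D3(BJ)/def2-SVP in the gas phase on the methyl-bearing carbon at terminal nitrogen path, -40.3 kcal/mol, is lower than that on the methyl-bearing carbon at substituted nitrogen path, -33.5 kcal/mol. Finally, the barrier in electronic energy above the separated molecules at B3LYP-D3(BJ)/def2-SVP in the gas phase on the methyl-bearing carbon at substituted nitrogen path, 13.7 kcal/mol, is higher than that on the methyl-bearing carbon at terminal nitrogen path, 8.4 kcal/mol.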